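`CO[C:4](OC)=[C:7]=O.C[C:5]#[CH:1]>>CO[C:4]1(OC)[C:7](=O)[C:5](C)=[CH:1]1`

`O=[C:7]=[C:4](Br)Br.C[C:5]#[CH:1]>>C[C:5]1=[CH:1][C:4](Br)(Br)[C:7]1=O`

One class holds both reactions shown: taken from left to right as drawn, either one is a [2+2] cycloaddition of a ketene with an alkyne to a cyclobutenone.

Notes to self. In both the methoxy member and the bromo member, the same alkyne stands on the left, with C1 carrying a hydrogen and C5 carrying a methyl group. Its partner in each is a ketene, with C4 double-bonded to C7 and C7 double-bonded to oxygen. So the left-hand side is two separate molecules each time. The right-hand side is a single molecule, a cyclobutenone with a four-membered ring.

Bonds, told once for both members: C4-C1 and C7-C5 are new on the right. C4-C7 is double on the left and single on the right. C5-C1 is triple on the left and double on the right. Nothing is gone outright, and the ring runs C4, C7, C5, C1 and back to C4.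

The one change of group is on C4: the methoxy member has two methoxy groups there, the bromo member two bromine atoms. On the left they sit on the ketene carbon C4, an atom whose bonds change. On the right they sit on that same atom, now the ring carbon bonded to both C1 and C7.

Reaction energies are ranked with their signs, the more negative being the lower, and not ranked at 1.0 kcal/mol or less apart; reactants and products keep the structures optimised at B3LYP-D3(BJ)/def2-SVP, where their harmonic frequencies are computed as well; what is compared throughout is the reaction energy at B3LYP-D3(BJ)/def2-SVP in the gas phase; for both members the reaction energy is taken between the separate, relaxed molecules of the two sides, right-hand side less left-hand side; free energy is meant at 298.15 K, with each molecule as an ideal gas at 1 atm; both reactions join two molecules into one; the entropy lost with the free motion of two molecules enters only the free energy, with a plus sign.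

In electronic energy the reaction energy of the methoxy member is -59.7 kcal/mol and that of the bromo member -54.4 kcal/mol: a difference of 5.3 kcal/mol, and the methoxy member lies lower.

In free energy, -44.1 kcal/mol is computed as the reaction energy of the methoxy member, -39.4 kcal/mol as that of the bromo member; the methoxy member's reaction energy is the lower of the two, by 4.7 kcal/mol.

Run the bromo member's reaction forwards and the methoxy member's backwards, on paper: the energy of that exchange is the bromo member's reaction energy less the methoxy member's.

The shifts from electronic energy to free energy are +15.6 kcal/mol (the methoxy member) and +15.0 kcal/mol (the bromo member); that takes the difference from +5.3 kcal/mol to +4.7 kcal/mol: a change of 0.6 kcal/mol.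

Within the class (63 counted pairs from 55 reactions), one reaction energy shifts by 15.6 kcal/mol and a pair's difference by 0.6 kcal/mol (median sizes); in eight pairs out of ten the difference changes by 1.5 kcal/mol at most; 57 pairs can be ranked in electronic energy, and in free energy the ranking is unchanged in 54, reversed in none and lost, as too close, in 3; that count includes this pair.

In the case of one more pair from this class, estimate the difference in free energy by the one in electronic energy; eight times out of ten the two lie within 1.5 kcal/mol; the ranking is kept in 54 of 57 ranked pairs; the 0.6 kcal/mol of a difference compares with 15.6 kcal/mol for a reaction energy on its own: at least double; agreement between the two settings is counted; the accuracy of the harmonic treatment is a separate matter.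

Held against that rule, this pair's difference changes by 0.6 kcal/mol, within the rule's 1.5 kcal/mol; in electronic energy as in free energy, the lower reaction energy belongs to the methoxy member.

How often such an estimate holds was counted on some computed cases of the class; for further cases it may hold less often.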